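Which bonds have to be made and broken in `[Cl:7][C:3][Cl:5].CC(C)(C1OCCO1)[C:4]#[CH:2]>>CC(C)(C1OCCO1)[C:4]1=[CH:2][C@:3]1([Cl:7])[Cl:5]`?

Two bonds have to be made, C3-C2 and C3-C4, and both start from the same carbon, C3. No pair of atoms comes apart outright: C2 and C4 stay joined, and C2-C4 drops to a double bond.

As drawn, from left to right, this step is an addition of a singlet carbene to an alkyne (a cyclopropene forms).

On the left stand two separate, neutral molecules. The first, `[Cl:7][C:3][Cl:5]`, is dichlorocarbene, in which C3 is the carbene carbon and Cl5 and Cl7 are its two chlorine atoms. The second, `[CH:2]#[C:4]C(C)(C)C1OCCO1`, is a terminal alkyne. Its end carbon, C2, bears a hydrogen. Its inner carbon, C4, is joined to a quaternary carbon with two methyl groups, and this carbon also bears a dioxolane ring. That ring has five members, two of them oxygen atoms. On the right stands a single molecule, `CC(C)([C:4]1=[CH:2][C:3]1([Cl:7])[Cl:5])C1OCCO1`, a cyclopropene with a three-membered ring. C2, C3 and C4 are its ring atoms. C3 has two bonds on the left and four single bonds on the right, and both chlorine atoms now stand on a ring carbon.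

Throughout this class two molecules become one; geometries, harmonic frequencies and energies are all computed at B3LYP-D3(BJ)/def2-SVP in the gas phase; both reaction energies are differences between the separate, relaxed molecules of the two sides, product side less reactant side; each species counts as an ideal gas at 1 atm, 298.15 K. In electronic energy the reaction energy is -76.3 kcal/mol, in free energy -60.7 kcal/mol: this step's correction comes to +15.6 kcal/mol. By itself the entropy term is +12.6 kcal/mol: of two molecules' translation and rotation only one molecule's is left in the product; zero-point energy and thermal enthalpy make up the other +3.0 kcal/mol of the correction. Over all 22,021 computed steps in which two molecules become one, whatever their class, none larger than 28 non-hydrogen atoms, the middle one of the corrections is +18.1 kcal/mol; four in five stay between +16.1 kcal/mol and +19.7 kcal/mol; for a step whose class is not counted, that gives: electronic reaction energy plus 18.1 kcal/mol, margin 2.0 kcal/mol. That margin comes from the classes counted, most of them cycloadditions, and does not hold for every class: many steps that join two molecules add only about 15 kcal/mol. Set apart as this class, 239 counted steps show a median correction of +16.0 kcal/mol, with +15.2 kcal/mol to +16.9 kcal/mol for four in five; the step told here stands inside that range. The reaction energy in free energy of a further step of this class is estimated by its electronic reaction energy plus 16.0 kcal/mol, the margin being 0.9 kcal/mol, as far as that range reaches from the median; the margins told here describe the correction's spread, not the reaction energy's accuracy. This step by the coarser rule: -58.2 kcal/mol, against -60.7 kcal/mol from the calculation, a gap of 2.5 kcal/mol, outside that rule's margin of 2.0 kcal/mol. The class's rule on this step: -76.3 kcal/mol plus 16.0 kcal/mol gives -60.3 kcal/mol, 0.4 kcal/mol from the computed -60.7 kcal/mol, inside the class's margin of 0.9 kcal/mol; on this step the class's rule is the closer of the two. With the geometries unchanged, a better level, ωB97M-V/def2-TZVP, gives this step an electronic reaction energy of -69.5 kcal/mol.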